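`O=[C:8]=[CH2:1].CC(C(C)C)=[C:4]=[O:3]`

The forecaster reasoned that the methylene carbon C1 would be the nucleophilic end of its ketene. It reasoned that the central carbon C4 would be the electrophilic centre of the other ketene. I stop there and read the drawing myself. As drawn, from left to right, this step is a [2+2] cycloaddition of two ketenes to a 4-alkylidene beta-lactone (the diketene type). Partner A is `[CH2:1]=[C:8]=O`, which bears C1 and C8, and partner B is `CC(=[C:4]=[O:3])C(C)C`, which bears O3 and C4. Two bonds form, C1-C4 and C8-O3. C1-C8 drops to a single bond. C4-O3 drops to a single bond. The product holds a four-membered ring. The carbon bonded to C4 carries a methyl group and an isopropyl group. That is my map.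

Back to the forecast. The forecaster expected C1-C4 to be the bond that forms first. It expected that bond to be advanced at the transition state. It reasoned that the ketene oxygen O3 would be only weakly nucleophilic. Although the central carbon of a ketene is electrophilic from the start, the forecaster mistakenly reasoned that C8 would become electrophilic only once charge had built up on its fragment. C8-O3 should then stay long at the transition state. The forecaster judged that one bond advanced and the other barely begun would make a central transition state overall. For the barrier the forecaster reasoned that two cumulenes would lose conjugation and that a four-membered ring would have to form. It expected the intrinsic reactivity of ketenes to temper that cost.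

Now I leave expectation behind and open the calculation. I go to the saddle point. The optimised structure has a single imaginary frequency of 253i cm-1. I take the carbon-carbon contact. The same structure shows C1-C4 at 1.64 Å at the transition state. The forecast of 2.10 Å for C1-C4 is 0.46 Å longer than the calculated value. I take the carbon-oxygen contact now. The saddle point holds C8-O3 at 2.46 Å. The forecast of 2.60 Å for C8-O3 is 0.14 Å longer than the calculated value and counts as a hit. I follow the path onward to the closed ring. There I find C1-C4 at 1.51 Å at the product end of the path and C8-O3 at 1.39 Å.

Lengths are one measure. I want a second. By bond order is meant the Wiberg bond order in the IAO basis, by charge the IAO charge, at B3LYP-D3(BJ)/def2-SVP. How far have the bonds come at the saddle point? The forming pair shows C1-C4 with a bond order of 0.73 at the transition state and C8-O3 with a bond order of 0.15. The two bonds that were double in the ketenes show C1-C8 with a bond order of 1.21 and C4-O3 with a bond order of 1.44. I convert the forming pair to progress. C1-C4 has made 72% of its change in bond order, and C8-O3 has made 14% of its change in bond order. On average the two forming bonds stand at 43% of their change in bond order. The blind forecast that the transition state would be central holds: the saddle point is central. I go back to the imaginary mode. Of the stretching of the two forming bonds in the imaginary mode, C1-C4 makes up 18%, and of the stretching of the two forming bonds in the imaginary mode, C8-O3 makes up 82%.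

Energy remains. Unless something else is named, an energy here is an electronic energy at ωB97X-D/def2-TZVP on geometries from B3LYP-D3(BJ)/def2-SVP in the gas phase, and a barrier is counted from the complex of the two partners. I start with the whole step, which comes to a reaction energy of -27.9 kcal/mol in electronic energy between the minima at the two ends of the path at ωB97X-D/def2-TZVP//B3LYP-D3(BJ)/def2-SVP in the gas phase. Then the climb, and I commit to it level by level. The barrier in electronic energy above the complex of the two partners in the gas phase, always with the saddle point and the minima on both sides as optimised at B3LYP-D3(BJ)/def2-SVP, comes to 25.9 kcal/mol at B3LYP-D3(BJ)/def2-SVP, 27.2 kcal/mol at M06-2X/6-311+G(d,p), 21.8 kcal/mol at PBE0-D3(BJ)/def2-TZVP, 26.8 kcal/mol at ωB97X-D/6-311+G(d,p) and 27.1 kcal/mol at ωB97X-D/def2-TZVP. The blind forecast of 28.0 kcal/mol for the barrier in electronic energy above the complex of the two partners at ωB97X-D/def2-TZVP//B3LYP-D3(BJ)/def2-SVP in the gas phase lies 0.9 kcal/mol over the calculated value and counts as a hit.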